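`C[CH:9](C)[C@H:8]1C[C@H:2]1[OH:6]`

Which bonds have to be made and broken among H9, H6, C9, C8, C2 and O6 when you read this reaction: `C[CH:9](C)[C@H:8]1C[C@H:2]1[OH:6]>>C[C:9](C)=[CH:8]C[CH:2]=[O:6].[H][H]`? In this step, as in every member of its class, a hydrogen-hydrogen bond forms, a carbon-carbon bond breaks, a carbon-hydrogen bond breaks, a hydrogen-oxygen bond breaks, a carbon-carbon single bond becomes a double bond and a carbon-oxygen single bond becomes a double bond; the members are steps that start from one molecule, all from two public data sets and recomputed here. In the steps of one class the same bonds change and the same ones share an atom; the members have at most 8 non-hydrogen atoms.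

Take the reactant, `C[CH:9](C)[C@H:8]1C[C@H:2]1[OH:6]`, atom by atom. What is it? It is a cyclopropanol with an isopropyl group on the ring. The three-membered ring holds C8, C2 and one unlabelled methylene carbon. C2 bears one hydrogen and the hydroxyl group, O6 with H6 on it. C8 bears one hydrogen and C9, and C9 bears two methyl groups and H9.

Where do the two atoms of the new bond come from? H9-H6 forms from one hydrogen on carbon and one on oxygen: C9-H9 breaks and O6-H6 breaks. C8-C2 breaks as well, and that bond is a side of the three-membered ring. C9-C8 rises to a double bond, and C2-O6 rises to a double bond. At the saddle point the reacting atoms H9, C9, C8, C2, O6 and H6 form a ring of six atoms.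

What do you get? One molecule gives two: dihydrogen, `[H][H]`, and the open-chain `C[C:9](C)=[CH:8]C[CH:2]=[O:6]`, with an aldehyde group at C2.

One level throughout, B3LYP-D3(BJ)/def2-SVP, gas phase, geometries and harmonic frequencies included; in this class one molecule passes through the saddle point; each barrier is taken from the minimum at the reactant end of the path. To the electronic barrier is added the change in zero-point energy, the energy that a molecule's vibrations keep even at absolute zero. For this step the calculation gives 50.0 kcal/mol in electronic energy and 44.2 kcal/mol with zero-point energy: its correction is -5.8 kcal/mol. In the 41 steps counted for this class the median correction is -7.3 kcal/mol, four in five from -8.4 kcal/mol to -6.2 kcal/mol; this step's correction lies over that range. For a further step of the class: its electronic barrier less 7.3 kcal/mol, margin 1.1 kcal/mol: enough in at least four of five counted steps. On this step the rule predicts 42.7 kcal/mol, the calculation finds 44.2 kcal/mol, 1.5 kcal/mol away, outside the margin. On the same geometries the more reliable ωB97M-V/def2-TZVP gives this step an electronic barrier of 57.9 kcal/mol.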